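`C(CCc1ncn(-c2cc(NC(=S)NCC)ncn2)c1)NC[C:7]#[CH:1].[N-:9]=[N+:8]=[N:4]Cc1ccc(cc1)F`

Bonds C1-N4 and C7-N9 have to be made, and none has to be broken outright, in the reaction `C(CCc1ncn(-c2cc(NC(=S)NCC)ncn2)c1)NC[C:7]#[CH:1].[N-:9]=[N+:8]=[N:4]Cc1ccc(cc1)F>>C([n:4]1[cH:1][c:7]([n:9][n:8]1)CNCCCc1ncn(-c2cc(ncn2)NC(=S)NCC)c1)c1ccc(cc1)F`. The substrate, left of the plus sign, brings C1 and C7, joined by a triple bond. C1 carries a hydrogen, and C7 carries a methylene group joined to the nitrogen of a secondary amine. Beyond the three-carbon chain on that nitrogen lie an imidazole, a pyrimidine and a thiourea group, and none of their atoms bears a label. In the fluorobenzyl azide, N4 carries the benzylic methylene group, N8 is the central nitrogen with a formal positive charge, and N9 is the outer nitrogen with a formal negative charge. N8-N9 is drawn as a double bond. C1 has to bond to N4, the substituted nitrogen, and C7 has to bond to N9. In the product, C1-C7 and N8-N9 both stand in the new ring. That ring has five members. In kind, the step is a cycloaddition of an azide to a terminal alkyne that gives the 1,4-triazole. The charges and the Wiberg bond orders stem from GFN2-xTB. Both energies and geometries rest on the neural network potential OrbMol v2. The potential stands in for ωB97M-V with def2-TZVPD. Energies and geometries both carry a correction from a small network trained on like steps at the potential's target DFT level.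

How long are the two new bonds at the saddle point, and are they equal? C1-N4 in the transition structure, 2.12 Å, is shorter than C7-N9, 2.16 Å. For comparison, the optimised structures have C1-N4 of length 1.35 Å at the product end and C7-N9 measuring 1.36 Å at the path's end. How much bonding do the two new contacts carry at the saddle point? The calculation assigns a C1-N4 bond order of 0.26 at the saddle and a C7-N9 bond order of 0.27. And what of two of the bonds drawn as multiple in the reactants? They show a C1-C7 bond order of 2.58 at the transition state and an N8-N9 bond order of 2.06. Which partner gives up charge? The substrate has given up electron density at the transition state, and the fluorobenzyl azide has taken up electron density at the saddle point.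

How high is this saddle point, and where does the step finish? The zero is the complex of the two partners, with gas-phase electronic energy. The climb comes out as a 24.4 kcal/mol barrier. On the product side stands an energy of reaction of -69.3 kcal/mol between the path's two minima. The barrier starts from a single arrangement and conformer of the partners, and a lower one is not ruled out.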